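The question: what changes in the step `C[O:4][C:8][CH2:5]c1ccccc1Cl>>C[O:4]/[CH:8]=[CH:5]/c1ccccc1Cl`, and where does that step stand within its class? The bond to be made is H5-C8, and the bond to be broken is H5-C5. The step drawn here, read from left to right, is a 1,2-shift of hydrogen in a singlet carbene. The reactant `C[O:4][C:8][CH2:5]c1ccccc1Cl` is a carbene: C8 carries exactly two bonds, one to O4 and one to C5, and has no hydrogen on it. O4 bears a methyl group, which gives the carbene carbon a methoxy group. C5 is a methylene carbon with two hydrogens, H5 among them, and it is also attached to a benzene ring. That ring has a chlorine atom on the carbon next to the one joined to C5. The product `C[O:4]/[CH:8]=[CH:5]/c1ccccc1Cl` is an enol ether and an isomer of the reactant. H5 passes from C5 to its neighbour C8. C5-C8 rises to a double bond. On the product side, C8 carries O4, the former H5 and C5, and C5 carries one hydrogen, the chlorinated ring and C8. The new double bond is drawn trans, with the methoxy group and the ring on opposite sides. Reaction energies are differences between the reactant and the product, each at its lowest located minimum; electronic energies in the gas phase are used throughout; the geometries come from B3LYP-D3(BJ)/def2-SVP and stay the same at both levels. From M06-2X/def2-TZVP to ωB97M-V/def2-TZVP this step's reaction energy goes from -51.8 kcal/mol to -48.8 kcal/mol, a shift of +3.0 kcal/mol. In this class, with 117 steps counted, shifts run from +1.8 kcal/mol to +3.1 kcal/mol in eight cases of ten, with a median of +2.5 kcal/mol; this step, one of those counted, lies inside that span. On a further step of the class, the reaction energy at ωB97M-V/def2-TZVP is estimated as the one at M06-2X/def2-TZVP plus 2.5 kcal/mol, give or take 0.7 kcal/mol (how far that span reaches from its median); it is the shift's spread that the margin measures: how near either level comes to the true value is another matter. Applied to this step, the rule turns -51.8 kcal/mol into -49.3 kcal/mol (plus 2.5 kcal/mol); at ωB97M-V/def2-TZVP the calculation gives -48.8 kcal/mol; the difference, 0.5 kcal/mol, is inside the margin.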